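`C/[N:8]=[CH:7]/[C:9](C(=O)C(F)(F)F)=[C:2](C)[CH3:5]`

Look at H5-N8, which has to be made, and H5-C5, which has to be broken, in this reaction: `C/[N:8]=[CH:7]/[C:9](C(=O)C(F)(F)F)=[C:2](C)[CH3:5]>>C[NH:8]/[CH:7]=[C:9](/C(=O)C(F)(F)F)[C:2](C)=[CH2:5]`. As drawn, from left to right, this step is a [1,5] sigmatropic shift of hydrogen from a methyl group, cis to the imine carbon and facing the lone pair of nitrogen, to the nitrogen of a 1-azadiene, giving a dienamine. What do you find at the reacting atoms of the reactant? N8 bears a methyl group and is double-bonded to C7. C7 bears one hydrogen and is single-bonded to C9. C9 carries a trifluoroacetyl group and is double-bonded to C2. And C2? It carries two methyl groups, and C5 is the carbon of the one that holds H5. How many hydrogens does C5 bear? Three, H5 among them. Which atoms link the two ends of the shift? You can walk an open chain of five heavy atoms: C5, C2, C9, C7, N8. What changes along that chain? C5-C2 rises to a double bond, and C2-C9 drops to a single bond. C9-C7 rises to a double bond, and C7-N8 drops to a single bond. What is new in the product? N8 is now an amine nitrogen bearing the former H5 and its methyl group, and C5 is a methylene end with two hydrogens. In this class one molecule passes through the saddle point; level, geometries and harmonic frequencies: B3LYP-D3(BJ)/def2-SVP; an ideal gas, 298.15 K, 1 atm; barriers count from the reactant at its lowest located minimum. A Gibbs free energy of activation adds to the electronic barrier the changes in zero-point energy, thermal enthalpy and, times minus the temperature, entropy. The correction of -1.5 kcal/mol carries this step's electronic barrier, 17.6 kcal/mol, to the barrier in free energy, 16.1 kcal/mol. A median correction of -1.8 kcal/mol comes from 193 counted steps of the class; the range -2.2 kcal/mol to -1.2 kcal/mol covers four of five; the step told here lies inside that range. Expect a further step's barrier in free energy to be its electronic barrier less 1.8 kcal/mol, with a margin of 0.6 kcal/mol, as in at least four of five counted steps of the class. On this step the rule predicts 15.8 kcal/mol, the calculation finds 16.1 kcal/mol, 0.3 kcal/mol away, inside the margin.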